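`COc1ccc([C:1]2=[C:5](C#N)[C:6](=[O:4])[C:8](=[O:3])[O:9]2)cc1>>COc1ccc([C:1]([C:5](C#N)=[C:6]=[O:4])=[O:9])cc1.[C-:8]#[O+:3]`

`CCC[C:1]1=[C:5](C#N)[C:6](=[O:4])[C:8](=[O:3])[O:9]1>>CCC[C:1]([C:5](C#N)=[C:6]=[O:4])=[O:9].[C-:8]#[O+:3]`

Each of the two reactions drawn here, read from left to right, is a loss of carbon monoxide from a furan-2,3-dione to an alpha-oxoketene.

The single change between the two structures is the group on C1: the 4-methoxyphenyl member carries a 4-methoxyphenyl group there, and the propyl member carries an unbranched chain of three carbons. The rest of the two reactants is identical. Each reactant is a five-membered ring made of C1, C5, C6, C8 and O9. C5 bears a cyano group and is joined to C1 by a double bond; C6 and C8 are adjacent carbonyl carbons, with O4 on C6 and O3 on C8; O9 is the ring oxygen, bonded to C8 and C1. In both reactions two bonds break, O9-C8 and C8-C6, and no bond forms. C8 leaves the ring with O3 as carbon monoxide, one of the two products, and C8-O3 rises to a triple bond. In the rest of the molecule, O9-C1 rises to a double bond, C5-C1 drops to a single bond and C6-C5 rises to a double bond. The varied group sits next to the reacting atoms: C1 is no end of either breaking bond, but it is bonded to O9, an end of O9-C8. The other product is the open-chain alpha-oxoketene: C1 is a ketone carbon bearing the varied group and O9, C5 bears the cyano group, and C5, C6 and O4 form the ketene unit.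

At 1.0 kcal/mol or less a gap counts as too close to call; the numbers compared are electronic energies at B3LYP-D3(BJ)/def2-SVP; both members' barriers are counted from the reactant at its lowest located minimum; both media are asked on one set of geometries, optimised in the gas phase.

The 4-methoxyphenyl member comes to a barrier of 34.2 kcal/mol in the gas phase, the propyl member to one of 28.5 kcal/mol: the propyl member has the lower one, by 5.7 kcal/mol.

In a conductor-like polarizable continuum model of acetonitrile one finds a barrier of 37.8 kcal/mol for the 4-methoxyphenyl member and of 32.1 kcal/mol for the propyl member: the propyl member has the lower one, by 5.7 kcal/mol.

The barriers move by +3.6 kcal/mol for the 4-methoxyphenyl member and by +3.6 kcal/mol for the propyl member between the gas phase and the conductor-like model of acetonitrile: taken as the propyl member's barrier less the 4-methoxyphenyl member's, the gap is -5.7 kcal/mol before the change and after, no move to the tenth.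

Among 345 counted pairs that 238 reactions of the class form, barriers move by 3.0 kcal/mol in the median, gaps by 0.4 kcal/mol, each taken without its sign; in eight of ten pairs the gap moves by 0.9 kcal/mol at most; counted over the 196 pairs whose gap is called in the gas phase: the same order in the conductor-like model of acetonitrile in 183, the other order in none, too close to call in 13; this pair is one of those counted.

Should a further pair of this class come up, what the gap is in the gas phase serves as the estimate in the conductor-like model of acetonitrile, and 0.9 kcal/mol is what eight of ten keep within; a single barrier is another matter: its median move, 3.0 kcal/mol, is at least twice the gap's, 0.4 kcal/mol; these numbers leave aside how near the continuum model comes to the truth.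

For this pair the gap's move is 0.0 kcal/mol: within the 0.9 kcal/mol of eight in ten; the order of the two holds, with the propyl member the lower in the gas phase as in the conductor-like model of acetonitrile.

How often such an estimate holds was counted on some computed cases of the class; for further cases it may hold less often.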